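I start with what is drawn. The reactant is `C=CC[C@@H](C=C)C(=O)NC`, and with its labels it is `CNC(=O)[C@@H:9]([CH2:8][CH:5]=[CH2:6])[CH:1]=[CH2:7]`. C9 is the carbon that carries everything. It bears the N-methyl amide group, a vinyl group made of C1 and C7, and an allyl group made of C8, C5 and C6. I count along the chain: C7, C1, C9, C8, C5, C6. That is a diene with two terminal methylene ends, C7 and C6. The amide carbonyl sits directly next to C9.

Now the product, `CNC(=O)/[CH:9]=[CH:1]/[CH2:7][CH2:6][CH:5]=[CH2:8]`. C6-C7 forms. C8-C9 breaks. C9-C1 rises to a double bond, and it now stands next to the amide carbonyl. C5-C8 rises to a double bond as well, at the free end of the chain. C1-C7 drops to a single bond. C6-C5 drops to a single bond. At the transition state the reacting atoms form a ring of six atoms, in the boat shape, with the amide carbonyl s-trans to the developing C9-C1 double bond.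

What would one expect from the structures alone? The forecaster reasoned that this is a pericyclic shift through a single cyclic transition state, so it expected the path to run in one stage with no intermediate. The forecaster thought that C9 would take on radical-like character and that the carbonyl next to it would stabilise this. It reasoned that this should tighten the forming bond, so that C6-C7 would change before C8-C9, but that premise is mistaken: radical stabilisation at C9 tends to loosen the breaking bond instead. The forecaster argued that the same stabilisation should lower the barrier, while the boat shape was expected to raise it again. From that balance it guessed its barrier. With bond making and bond breaking interleaved, the transition state was expected to be central.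

Now I walk the path. I need conventions before any number. For the energies, the level is B3LYP-D3(BJ)/def2-SVP in the gas phase and the energies are given in electronic energy, unless something else is named; a barrier is counted from the minimum at the reactant end of the path. For the bonds, the bond orders are of Wiberg's kind, in the IAO basis.

I begin at the reactant end and look at the two ends of the chain and at the bond on C9. 3% into the stretch of the path in which the bonds change, the electronic energy at B3LYP-D3(BJ)/def2-SVP in the gas phase stands at 19.9 kcal/mol above the minimum at the reactant end of the path; C6-C7 is 2.73 Å long (bond order 0.03), C8-C9 is 1.68 Å long (0.88).

Next I want the top of the climb. The calculation finds a barrier of 39.2 kcal/mol in electronic energy above the minimum at the reactant end of the path at B3LYP-D3(BJ)/def2-SVP in the gas phase. A single-point energy on the same geometry yields a barrier of 46.7 kcal/mol in electronic energy above the minimum at the reactant end of the path at ωB97M-V/def2-TZVP//B3LYP-D3(BJ)/def2-SVP in the gas phase. On the height, the blind forecast of 36.0 kcal/mol for the barrier in electronic energy above the minimum at the reactant end of the path at B3LYP-D3(BJ)/def2-SVP in the gas phase was 3.2 kcal/mol too low.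

Where does the top sit along the stretch? The transition state lies at 51% of the stretch of the path in which the bonds change. The blind forecast that the transition state would be central holds: judged by how far the bond changes have come, the transition state is central.

How do the two sigma bonds stand there? In the computed bond orders, at the transition state, C8-C9 is further along than C6-C7. As to the sequence over the whole path, the blind forecast that C6-C7 would change before C8-C9 along the path has the numbers leaning against it: the bond orders put C8-C9 ahead, though not by enough on every measure for a firm call.

Does the profile show one event or several? For the course of the path, the forecast that the path would run in one stage holds: along the path the bonds change in one stage.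

I finish at the product end and look at the same two distances again. 99% into the stretch of the path in which the bonds change, the electronic energy at B3LYP-D3(BJ)/def2-SVP in the gas phase stands at 17.5 kcal/mol above the minimum at the reactant end of the path; C6-C7 is 1.67 Å long (bond order 0.91), C8-C9 is 2.66 Å long (0.03).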